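Before any number is quoted, what has to happen to the atoms? In `FC(F)(F)[c:11]1[c:5]([O:2][CH2:4][CH:13]=[CH2:1])[cH:6][cH:8][cH:12][cH:9]1` the allyl chain hangs on O2 through C4, and its free end is C1. The ring carbon C11 carries the trifluoromethyl group and stands next to C5, the carbon that bears O2. To reach `FC(F)(F)[C@@:11]1([CH2:1][CH:13]=[CH2:4])[C:5](=[O:2])[CH:6]=[CH:8][CH:12]=[CH:9]1`, C11-C1 forms and O2-C4 breaks. Along with this, C5-O2 rises to a double bond, C4-C13 rises to a double bond, and C13-C1 drops to a single bond. C11 ends with four single bonds, and the six-membered ring is drawn in the product with a carbonyl group and two double bonds. The transition state has the boat shape.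

How high is the saddle point, and how high in which sense? A figure says nothing until its convention is fixed. In what follows, barriers are counted from the reactant at its lowest located minimum; unless something else is named they are given in electronic energy, in the gas phase, at ωB97M-V/def2-TZVP//B3LYP-D3(BJ)/def2-SVP. On that footing the calculation finds a barrier in electronic energy above the reactant at its lowest located minimum at ωB97M-V/def2-TZVP//B3LYP-D3(BJ)/def2-SVP in the gas phase that comes to 45.8 kcal/mol.

That figure treats the nuclei as sitting still. What does the zero-point vibration do to it? According to the frequencies, going from electronic energy to electronic energy with zero-point energy at B3LYP-D3(BJ)/def2-SVP in the gas phase lowers the barrier, counted from the reactant at its lowest located minimum, by 1.9 kcal/mol. The corrected quantity is a barrier in electronic energy with zero-point energy above the reactant at its lowest located minimum at ωB97M-V/def2-TZVP//B3LYP-D3(BJ)/def2-SVP in the gas phase that comes to 44.0 kcal/mol.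

What comes next on the ladder? The enthalpy of activation is the difference in heat content between the saddle point and the reactant, that is, the electronic difference with zero-point and thermal terms included. For this rearrangement the computed value is a barrier in enthalpy above the reactant at its lowest located minimum at ωB97M-V/def2-TZVP//B3LYP-D3(BJ)/def2-SVP in the gas phase that comes to 43.7 kcal/mol.

And once the entropy term is included? With every vibration taken as harmonic, going from electronic energy to free energy (harmonic, 1 atm) at B3LYP-D3(BJ)/def2-SVP in the gas phase moves the barrier, counted from the reactant at its lowest located minimum, by 0.7 kcal/mol, which counts as about the same. The result is a barrier in free energy (harmonic, 1 atm) above the reactant at its lowest located minimum at ωB97M-V/def2-TZVP//B3LYP-D3(BJ)/def2-SVP in the gas phase that comes to 45.1 kcal/mol.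

A sceptic asks whether the softest vibrations can be trusted to the harmonic formula. What does the other treatment of them yield? There, going from electronic energy to free energy (low modes after Grimme, 1 atm) at B3LYP-D3(BJ)/def2-SVP in the gas phase lowers the barrier, counted from the reactant at its lowest located minimum, by 1.3 kcal/mol. This leaves a barrier in free energy (low modes after Grimme, 1 atm) above the reactant at its lowest located minimum at ωB97M-V/def2-TZVP//B3LYP-D3(BJ)/def2-SVP in the gas phase that comes to 44.5 kcal/mol.

One choice is still open, the standard state. What is the figure when the reference is changed from pressure to concentration? With harmonic modes the calculation arrives at a barrier in free energy (harmonic, 1 M) above the reactant at its lowest located minimum at ωB97M-V/def2-TZVP//B3LYP-D3(BJ)/def2-SVP in the gas phase that comes to 45.1 kcal/mol. With the alternative handling of the low modes it yields a barrier in free energy (low modes after Grimme, 1 M) above the reactant at its lowest located minimum at ωB97M-V/def2-TZVP//B3LYP-D3(BJ)/def2-SVP in the gas phase that comes to 44.5 kcal/mol.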